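What the forecaster had before it were the structures, the bonds that change, the level, the medium and the question asked; what it lacked was any number from the calculation. The step under discussion is `[NH2+:3]([C@](OCC(F)(F)F)([O-:7])Cn1sc2ccccc2c1=O)CCC.c1[c:8]([nH:5]ccc1)=[O:9]>>C(n1sc2c(cccc2)c1=O)[C@@](OCC(F)(F)F)([OH:7])[NH:3]CCC.c1cc[c:8]([OH:9])[n:5]c1`. The step is a proton relay by way of 2-pyridone which converts a zwitterionic tetrahedral adduct into the neutral one. In the substrate one carbon carries both N3, with a formal positive charge, and O7, with a formal negative charge. In the pyridone N5 carries H5, and C8 carries O9. Two bonds form, O7-H5 and H3-O9, and two break, N3-H3 and N5-H5. In the products N3 bears no formal charge, and O9 is a hydroxyl oxygen on C8.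

The forecaster reasoned that separated charges on atoms bonded to the same carbon would be very costly in the gas phase. It reasoned that the alkoxide would remain a very strong base and that the ammonium would be a strong acid. Collapsing that separation should release a large amount of energy and should outweigh the small cost of the tautomer change in the pyridone. The forecaster judged the proton motion strongly exergonic and in need of little heavy-atom reorganisation, and it inferred its barrier from those two points. The forecaster expected the two transfers to be asynchronous. It reasoned that O7 would pull H5 first because the alkoxide would be the stronger driving force. The ring left behind should be pyridonate-like, and its O9 should be basic enough to draw H3 from N3. The forecaster therefore expected H3 to be only moderately advanced at the saddle point. It expected N3-H3 to be stretched modestly beyond a normal length, and it expected H3-O9 to remain clearly longer than a covalent bond.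

The origin of both energies and geometries is a neural network potential named OrbMol v2. Gas-phase free energy (298 K, 1 atm, Grimme's treatment of low modes) is meant, counted from the minimum at the start of the path; at the start of the path the molecules form one complex. The balance of the step is a -2.3 kcal/mol reaction energy, between the path's two minima, with the products together as one complex. Its saddle point presents a 1.3 kcal/mol barrier. The blind guess of 2.5 kcal/mol for the barrier lies 1.2 kcal/mol over the calculated value. Only one starting conformer and arrangement of the partners was followed.

Three structures bear on the lengths: the reactants, the saddle point and the products. The reactants have an N3-H3 length of 1.06 Å at the reactant end and N5-H5 at 1.05 Å at the start of the path. The optimised products have O7-H5 measuring 1.00 Å at the end of the path and H3-O9 at 0.99 Å at the path's end. GFN2-xTB provided the Wiberg bond orders. Around H5, the saddle point shows O7-H5 of length 1.39 Å in the transition state and N5-H5 at 1.13 Å at the saddle point. The same two bonds carry an O7-H5 bond order of 0.25 and an N5-H5 bond order of 0.64. Within the pyridone, the saddle point has an O9-C8 bond order of 1.30. Around H3, the calculation finds an H3-O9 bond order of 0.50 and an N3-H3 bond order of 0.37. On the O9 side of that proton, the saddle point has H3-O9 at 1.17 Å at the saddle. The forecast of 1.45 Å for H3-O9 is 0.28 Å longer than the calculated value. The N3 side of the same proton shows N3-H3 measuring 1.34 Å at the transition state; the forecast of 1.16 Å for N3-H3 is 0.18 Å shorter than the calculated value. The guess that O7 would pull H5 first did not hold, as the transfer of H3 is further along at the saddle point. The potential aims to copy ωB97M-V in def2-TZVPD. A correction fitted to DFT on steps of this kind lowered the energy of the saddle point by three tenths of a kcal/mol.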